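The question asks how high the barrier of the step `[O:8]=[CH2:3].[H]/N=[CH:6]/[O:2]NN>>[H]/N=[CH:6]/[O:8][CH2:3][O:2]NN` is, how long the two forming bonds are at its transition state, and where that transition state lies on the path.

What a forecaster could see were the structures, the bonds that change, the level, the medium and the question; what stayed hidden was every number of the calculation. Partner A is `[CH2:3]=[O:8]`, which bears C3 and O8, and partner B is `[H]/N=[CH:6]/[O:2]NN`, which bears O2 and C6. In partner A, C3 and O8 are joined by a double bond. In partner B, C6 is double-bonded to a nitrogen and single-bonded to O2, and O2 carries a chain of two nitrogens. In the product, C6 keeps its nitrogen and holds O8, O8 is joined to C3, and C3 holds O2 with the chain of two nitrogens. The carbon and oxygen of partner A thus end up inserted between C6 and O2. C3-O2 and C6-O8 form, C6-O2 breaks, and C3-O8 drops to a single bond. At the transition state the reacting atoms form a ring of four atoms: C3, O2, C6 and O8.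

The forecaster reasoned that O8 should attack C6 while C3 picks up O2 and C6-O2 is cut. It pictured a concerted exchange across the four-membered ring. Poor orbital overlap across that ring should make the step costly. The forecaster thought that some features should soften the cost. The nitrogen lone pair should stabilise positive character developing at C6. The chain of two nitrogens should make O2 a moderately good leaving oxygen. Partner A was expected to take up O2 at C3 with ease. The forecaster concluded that the transfer of an oxygen group between two carbons should remain expensive all the same. The forecaster expected both forming bonds to be partly made at the transition state. It expected C6-O8 to be the shorter of the two, since it mistook C6 for the more electrophilic carbon, which is in fact the carbonyl carbon C3. C3-O2 at the carbonyl carbon should be a little longer. With C6-O2 stretched and still partly intact, the transition state should be central.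

Now to the calculation, and to its convention for energies: barriers are counted from the complex of the two partners; unless something else is named they are given in electronic energy, in the gas phase, at ωB97M-V/def2-TZVP//B3LYP-D3(BJ)/def2-SVP. How high is the climb? The four-atom exchange has a barrier in electronic energy above the complex of the two partners at ωB97M-V/def2-TZVP//B3LYP-D3(BJ)/def2-SVP in the gas phase that comes to 58.8 kcal/mol. The blind forecast of 38.0 kcal/mol for the barrier in electronic energy above the complex of the two partners at ωB97M-V/def2-TZVP//B3LYP-D3(BJ)/def2-SVP in the gas phase came out 20.8 kcal/mol too low. For the overall change the calculation has a reaction energy of -13.1 kcal/mol in electronic energy between the minima at the two ends of the path at ωB97M-V/def2-TZVP//B3LYP-D3(BJ)/def2-SVP in the gas phase.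

How long are the forming bonds? The optimised saddle point has C3-O2 at 1.52 Å at the transition state. The forecast of 1.90 Å for C3-O2 came out 0.38 Å too long. The other new bond in the ring appears as C6-O8 at 1.92 Å. The forecast of 1.80 Å for C6-O8 came out 0.12 Å too short, which counts as a hit. For the breaking bond the path runs from C6-O2 at 1.35 Å at the reactant end of the path to C6-O2 at 1.73 Å at the transition state. Then come C3-O2 at 1.38 Å at the product end of the path and C6-O8 at 1.35 Å.

What do the frontier orbitals of the partners look like? Partner A has the HOMO of partner A at -7.4 eV at B3LYP-D3(BJ)/def2-SVP and the LUMO of partner A at -1.3 eV at B3LYP-D3(BJ)/def2-SVP. Partner B has the HOMO of partner B at -7.2 eV at B3LYP-D3(BJ)/def2-SVP and the LUMO of partner B at 0.6 eV at B3LYP-D3(BJ)/def2-SVP. Set side by side, the gap from the HOMO of partner A to the LUMO of partner B at B3LYP-D3(BJ)/def2-SVP, 8.0 eV, is larger than the gap from the HOMO of partner B to the LUMO of partner A at B3LYP-D3(BJ)/def2-SVP, 5.9 eV.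

For what comes next, charges are IAO charges and bond orders are Wiberg bond orders in the IAO basis, at B3LYP-D3(BJ)/def2-SVP. Which way does charge move? On the oxygen of partner A the path has a charge of -0.37 e on O8 at the reactant end of the path and a charge of -0.58 e on O8 at the transition state. Partner A has taken up 0.22 e of charge at the transition state, and partner B has given up 0.22 e of charge at the transition state.

How far has each bond come at the saddle point? The ring holds C3-O2 with a bond order of 0.76 at the transition state and C6-O8 with a bond order of 0.37. Alongside them stand C6-O2 with a bond order of 0.53 and C3-O8 with a bond order of 1.21. C3-O2 has covered 74% of the way to its product bond order, and C6-O8 has covered 34% of the way to its product bond order. C6-O2 has covered 51% of the way to its product bond order. Along the path C3-O2 changes before C6-O8. On average the three forming and breaking bonds stand at 53% of their change in bond order at the transition state, and the step has a synchronicity of 0.80 at the transition state. The blind forecast that the transition state would be central holds: the saddle point is central.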